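`CCC[C@H:1]([CH3:7])[O:3][C:8](C)=[O:6]>>CCC[CH:1]=[CH2:7].C[C:8](=[O:3])[OH:6]`

`CN(C)C(=O)[C@H:1]([O:3][C:8](C)=[O:6])[CH3:7]>>C[C:8]([OH:6])=[O:3].CN(C)C(=O)[CH:1]=[CH2:7]`

The two reactions shown share their class: either one, taken from left to right as drawn, is an ester pyrolysis (syn elimination of an acid from a carboxylic or carbonic ester).

Both members start from one molecule, an acetate ester, and end as two, one of which is acetic acid. The left-hand side of each reaction has the same acetyl unit, with C8 bonded to O3 and O6, and the same methyl group, whose carbon C7 is bonded to C1. C1 carries O3 and one hydrogen. The right-hand side of each reaction holds an alkene, with C1 and C7 as its doubly bonded carbons, and the acid, with the former H7 on O6. In both members H7-O6 forms, while H7-C7 and C1-O3 break. C7-C1 rises to a double bond. O3-C8 rises to a double bond, and C8-O6 drops to a single bond. The one group that is changed stands on C1. In the 2-pentyl member it is a propyl chain, which the alkene carries on the right-hand side. In the 1-(dimethylcarbamoyl)ethyl member it is the dimethylamide group, bonded to C1 through its carbonyl carbon, on the ester at the left and on the alkene at the right. On both sides of both reactions, that group sits directly on an atom whose bonds change.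

What is compared throughout is the electronic reaction energy in the gas phase; for both members the reaction energy is taken between the separate, relaxed molecules of the two sides, right-hand side less left-hand side; lower means further towards the negative; at 1.0 kcal/mol or less apart, two reaction energies are too close to call; the same structures, those optimised at B3LYP-D3(BJ)/def2-SVP, are used at both levels. The reaction energies at B3LYP/def2-SVP are 18.9 kcal/mol (the 2-pentyl member) and 15.8 kcal/mol (the 1-(dimethylcarbamoyl)ethyl member); the two differ by 3.1 kcal/mol, with the 1-(dimethylcarbamoyl)ethyl member the lower. Taken at B3LYP-D3(BJ)/def2-SVP, the reaction energy is 23.7 kcal/mol in the 2-pentyl member's case and 21.1 kcal/mol in the 1-(dimethylcarbamoyl)ethyl member's; the difference comes to 2.6 kcal/mol, and the lower value belongs to the 1-(dimethylcarbamoyl)ethyl member. The 1-(dimethylcarbamoyl)ethyl member's reaction energy less the 2-pentyl member's equals the energy of an exchange on paper, in which the 1-(dimethylcarbamoyl)ethyl member's reaction runs forwards and the 2-pentyl member's backwards. Putting B3LYP-D3(BJ)/def2-SVP in place of B3LYP/def2-SVP shifts the 2-pentyl member's reaction energy by +4.8 kcal/mol and the 1-(dimethylcarbamoyl)ethyl member's by +5.3 kcal/mol; the difference reads -3.1 kcal/mol at B3LYP/def2-SVP and -2.6 kcal/mol at B3LYP-D3(BJ)/def2-SVP and so changes by 0.5 kcal/mol. From 168 reactions of this class 156 pairs were formed and counted: this change of level shifts a reaction energy by 4.5 kcal/mol and the difference within a pair by 0.3 kcal/mol, median sizes; in eight pairs out of ten the difference changes by at most 1.0 kcal/mol; of 85 pairs with a lower member at B3LYP/def2-SVP, that member is still the lower at B3LYP-D3(BJ)/def2-SVP in 77, the other one in none, and the call is too close in 8; this pair is part of that count. Given a further pair from this class, estimate the difference at B3LYP-D3(BJ)/def2-SVP by the one at B3LYP/def2-SVP; eight times out of ten the two lie within 1.0 kcal/mol; of the 85 ranked pairs the ranking survives in 77; the 0.3 kcal/mol of a difference compares with 4.5 kcal/mol for a reaction energy on its own: at least double; agreement between the two settings is counted; the accuracy of either level is a separate matter. Carried over unchanged, this pair's difference would be off by 0.5 kcal/mol, within the 1.0 kcal/mol allowed; at B3LYP/def2-SVP as at B3LYP-D3(BJ)/def2-SVP, the lower reaction energy belongs to the 1-(dimethylcarbamoyl)ethyl member.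

How often such an estimate holds was counted on some computed cases of the class; for further cases it may hold less often.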